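What could the forecaster see? Two structures, the bonds that change, the level, the medium and the question put to it. What it could not see was any number from the calculation. The step as drawn is `N#CCC/[C:9]([CH2:6]CC#N)=[O+:7]/[O-:2]>>N#CCC/[C:9](=[CH:6]/CC#N)[O:7][OH:2]`. The step drawn here, read from left to right, is a 1,4-shift of a hydrogen from the syn alkyl group of a carbonyl oxide to its end oxygen.

Read the drawing atom by atom. C9 carries two chains, each ending in a cyano group, and it is doubly bonded to O7. O7 has a formal positive charge and is joined to O2, which has a formal negative charge. H6 sits on C6, one of the two chain carbons attached to C9. On the product side the former H6 is on O2, C6-C9 has risen to a double bond, and C9-O7 has dropped to a single bond.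

What, then, was there to reason from? The forecaster reasoned that the cyano groups would make H6 slightly more acidic. It expected no great change in the barrier from that remote influence. The forecaster pictured H6 close to O2 already in the reactant, and it reasoned that a small geometric distortion would be enough. The forecaster guessed a single figure for the barrier from these thoughts. The forecaster expected H6 to stand roughly midway between C6 and O2 at the transition state, and it guessed a length for each of the two bonds to H6. It reasoned that breaking and forming would be comparably advanced, and it concluded that the transition state would be central.

A sceptic starts with the path itself. Does one saddle point join these two ends? The path runs in one stage, and the transition state has a single imaginary frequency of 1613i cm-1.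

Next, how far has C6 let go of its hydrogen? The path opens with H6-C6 measuring 1.10 Å at the reactant end of the path and reaches H6-C6 measuring 1.39 Å at the transition state. The forecast of 1.32 Å for H6-C6 was 0.07 Å too short, which counts as a hit.

The bond that forms needs the same scrutiny. It stands at the close of the path as H6-O2 measuring 0.97 Å at the product end of the path, and on the way there it passes through H6-O2 measuring 1.31 Å at the transition state. The forecast of 1.28 Å for H6-O2 was 0.03 Å too short, which counts as a hit.

Energies come next, and their terms have to be fixed beforehand: what follows is electronic energy at B3LYP-D3(BJ)/def2-TZVP on geometries from B3LYP-D3(BJ)/def2-SVP in the gas phase wherever nothing else is named, with each barrier counted from the minimum at the reactant end of the path. What does the whole step deliver? Between its two ends lies a reaction energy of -11.9 kcal/mol in electronic energy between the minima at the two ends of the path at B3LYP-D3(BJ)/def2-TZVP//B3LYP-D3(BJ)/def2-SVP in the gas phase.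

Does the surrounding medium move the climb? Going from the gas phase to the SMD (solvation model based on density) continuum model of acetonitrile at B3LYP-D3(BJ)/def2-SVP, in electronic energy, raises the barrier, counted from the reactant at its lowest located minimum, by 1.3 kcal/mol, and going from the gas phase to the SMD (solvation model based on density) continuum model of toluene at B3LYP-D3(BJ)/def2-SVP, in electronic energy, moves the barrier, counted from the reactant at its lowest located minimum, by 0.5 kcal/mol, which counts as about the same.

And how much hangs on the choice of method? With the saddle point and the minima on both sides kept as optimised at B3LYP-D3(BJ)/def2-SVP, the barrier in electronic energy above the minimum at the reactant end of the path in the gas phase comes to 18.8 kcal/mol at B3LYP-D3(BJ)/def2-SVP, 21.5 kcal/mol at B3LYP-D3(BJ)/6-31G(d), 20.5 kcal/mol at M06-2X/6-31G(d), 20.1 kcal/mol at ωB97X-D/def2-TZVP and 20.2 kcal/mol at B3LYP-D3(BJ)/def2-TZVP. The blind forecast of 17.0 kcal/mol for the barrier in electronic energy above the minimum at the reactant end of the path at B3LYP-D3(BJ)/def2-TZVP//B3LYP-D3(BJ)/def2-SVP in the gas phase was 3.2 kcal/mol too low.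

That leaves the look of the transition state, which calls for a definition: charges are IAO charges and bond orders are Wiberg bond orders in the IAO basis, at B3LYP-D3(BJ)/def2-SVP. Where does the charge stand on the three atoms around the moving hydrogen? H6 appears as H6 with a charge of 0.18 e at the reactant end of the path and then as H6 with a charge of 0.25 e at the transition state. C6 appears as C6 with a charge of -0.27 e at the reactant end of the path and then as C6 with a charge of -0.35 e at the transition state. O2 appears as O2 with a charge of -0.45 e at the reactant end of the path and then as O2 with a charge of -0.38 e at the transition state.

What remains of the bonds at the saddle point? The two bonds to the hydrogen stand as H6-C6 with a bond order of 0.46 and H6-O2 with a bond order of 0.41. The heavy-atom frame shows C6-C9 with a bond order of 1.29 and C9-O7 with a bond order of 1.33.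

How far has each bond come? H6-C6 has made 49% of its change in bond order, and H6-O2 has made 47% of its change in bond order. In the motion across the barrier, H6-O2 makes up 55% of the stretching of the two forming and breaking bonds in the imaginary mode, and H6-C6 makes up 45% of the stretching of the two forming and breaking bonds in the imaginary mode. The two bonds to the hydrogen also give a synchronicity of 0.98 at the transition state. At the transition state, H6-C6 and H6-O2 are about equally far along, and the two forming and breaking bonds have made 48% of their change in bond order on average at the transition state. The blind forecast that the transition state would be central holds: this is a central transition state.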